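The nitrile ylide `[CH:6]#[N+:1][CH2-:7]` has one hydrogen on C6 and two hydrogens on C7, with N1 between them. N1 is drawn with a plus sign and C7 with a minus sign. The ylide carries no substituent beyond these hydrogens. The terminal alkyne `CC(=O)N(C)C[C:9]#[CH:2]` has one hydrogen on C2. On C9 it has a methylene group, and that methylene leads to an amide nitrogen that also bears a methyl and an acetyl group. The amide nitrogen is thus separated from C9 by one carbon.

Each end of the ylide can bond to either end of the alkyne, and two bonds form either way. Path 1 is drawn as `[CH:6]#[N+:1][CH2-:7].CC(=O)N(C)C[C:9]#[CH:2]>>CC(=O)N(C)C[C:9]1=[CH:2][CH:6]=[N:1][CH2:7]1`: C6-C2 forms and C7-C9 forms, giving `CC(=O)N(C)CC1=CC=NC1`. Path 2 is drawn as `[CH:6]#[N+:1][CH2-:7].CC(=O)N(C)C[C:9]#[CH:2]>>CC(=O)N(C)C[C:9]1=[CH:2][CH2:7][N:1]=[CH:6]1`: C6-C9 forms and C7-C2 forms, giving `CC(=O)N(C)C[C:9]1=[CH:2][CH2:7][N:1]=[CH:6]1`. Each product as drawn holds a five-membered ring with one nitrogen. The alkyne carbons C2 and C9 stay bonded to each other in both, drawn double, and N1-C6 drops from a triple to a double bond.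

The forecaster reasoned that the ylide would react through its occupied frontier orbital, with the largest coefficient on C7, a placement that is probably mistaken, since in a simple nitrile ylide that coefficient is usually put on the nitrile carbon, C6. It reasoned that the group on C9 would push the larger unoccupied coefficient onto C2. On the forecaster's premises, matching large coefficients would pair C7 with C2 and C6 with C9, which would be path 2. The forecaster argued that the substituent on C9 should also sit more easily beside the slender C6 than beside C7. The forecaster judged that the amide group would be no strong director, since it would stand one carbon from the alkyne and out of conjugation. The forecaster expected that path 2 would have the lower barrier, and it guessed a size for the gap.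

Unless something else is named, barriers are counted from the separated molecules and given in electronic energy, in the gas phase, at ωB97M-V/def2-TZVP//B3LYP-D3(BJ)/def2-SVP. On the order of the two barriers, the blind forecast that path 2 would have the lower barrier holds: the barrier in electronic energy above the separated molecules at ωB97M-V/def2-TZVP//B3LYP-D3(BJ)/def2-SVP in the gas phase on path 1, 7.7 kcal/mol, is higher than that on path 2, 6.2 kcal/mol. The blind forecast of 2.5 kcal/mol for the gap by which path 2 would lie below the other, both barriers taken in electronic energy above the separated molecules at ωB97M-V/def2-TZVP//B3LYP-D3(BJ)/def2-SVP in the gas phase, came out 1.0 kcal/mol too large, which counts as a hit.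

Charges are IAO charges and bond orders are Wiberg bond orders in the IAO basis, at B3LYP-D3(BJ)/def2-SVP. How far have the new bonds come at each transition state? The transition state is early in both paths. C6-C2 stands at 20% of its change in bond order at the transition state of path 1, and C7-C9 stands at 20% of its change in bond order. On path 2, C6-C9 stands at 19% of its change in bond order at the transition state of path 2, and C7-C2 stands at 19% of its change in bond order. For the balance of the new bonds, C6-C2 and C7-C9 are about equally far along at the transition state of path 1, and C6-C9 and C7-C2 are about equally far along at the transition state of path 2.

Setting the two paths against each other, the barrier in electronic energy above the separated molecules at ωB97M-V/def2-TZVP//B3LYP-D3(BJ)/def2-SVP in the gas phase of path 2 lies 1.5 kcal/mol below that of path 1. Path 2 is favoured over path 1, of the paths computed.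

What of the ylide carbons? The two paths are about the same in the charge on C6 and the charge on C7, all at the transition state. The alkyne carbons remain to be read. On path 1 they carry -0.23 e on C2 at the transition state of path 1 and -0.10 e on C9. On path 2 they carry -0.27 e on C2 at the transition state of path 2 and -0.06 e on C9.

What of the product side? The reaction energy in electronic energy between the separate, relaxed molecules of the two sides at ωB97M-V/def2-TZVP//B3LYP-D3(BJ)/def2-SVP in the gas phase on path 1, -97.4 kcal/mol, and that on path 2, -97.1 kcal/mol, are about the same. The barrier in electronic energy above the separated molecules at B3LYP-D3(BJ)/def2-SVP in the gas phase on path 2, 3.8 kcal/mol, is lower than that on path 1, 5.3 kcal/mol.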